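The 4-chlorophenyl member: `CC(=O)[CH:9]=[N+:1]=[N-:8].O=S(=O)(c1ccc(Cl)cc1)[C:5]#[N:4]>>CC(=O)[C@@H:9]1[N:1]=[N:8][N:4]=[C:5]1S(=O)(=O)c1ccc(Cl)cc1`. The methyl member: `CC(=O)[CH:9]=[N+:1]=[N-:8].CS(=O)(=O)[C:5]#[N:4]>>CC(=O)[C@H:9]1[N:1]=[N:8][N:4]=[C:5]1S(C)(=O)=O`.

Each of the two reactions drawn here, read from left to right, is a 1,3-dipolar cycloaddition of a diazo compound to a cyano group.

One swap separates the two drawings: the group on the sulfur of the sulfonyl cyanide is a 4-chlorophenyl ring in the 4-chlorophenyl member and a methyl group in the methyl member. Everything else as drawn is shared, apart from the arbitrary configuration at C9 in the products (each forms as a racemate), so the rest of these notes covers both. The diazo partner is diazoacetone. Its C9 carries one hydrogen and an acetyl group and is bonded to N1, which is bonded to the terminal N8. N1 has the formal positive charge and N8 the formal negative charge. In the other partner, C5 is triple-bonded to N4 and singly bonded to sulfur, and that sulfur carries two oxygens and the swapped group.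

Two bonds form: C9-C5 and N8-N4. Neither reaction breaks a bond outright. C9-N1 drops to a single bond, and C5-N4 drops to a double bond.

The swapped group stands on no atom that gains a bond, and it is not attached to one either: sulfur lies between it and C5.

Each product is a five-membered ring of C9, N1, N8, N4 and C5 with no formal charges. C9 holds the hydrogen and the acetyl group, and C5 holds the sulfonyl group.

Both media use one set of geometries, optimised in the gas phase; gaps of 1.0 kcal/mol or less are left uncalled; the numbers compared are electronic energies at B3LYP-D3(BJ)/def2-SVP; both members' barriers are counted from the separated molecules.

In the gas phase the calculation gives 5.7 kcal/mol for the 4-chlorophenyl member and 4.2 kcal/mol for the methyl member: the methyl member has the lower barrier, by 1.5 kcal/mol.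

In a conductor-like polarizable continuum model of acetonitrile, the 4-chlorophenyl member has a barrier of 6.6 kcal/mol and the methyl member one of 6.2 kcal/mol; the gap, 0.4 kcal/mol, is too close to call.

Set against the gas phase, the conductor-like model of acetonitrile moves the 4-chlorophenyl member's barrier by +0.9 kcal/mol and the methyl member's by +2.0 kcal/mol; taken as the methyl member's barrier less the 4-chlorophenyl member's, the gap is -1.5 kcal/mol in the gas phase and -0.4 kcal/mol in the conductor-like model of acetonitrile, a move of 1.1 kcal/mol.

Taking the counted pairs of the class together, 32 pairs of 31 reactions, a gap moves by 1.0 kcal/mol in the median where a barrier moves by 0.9 kcal/mol (sizes alone), and by 2.3 kcal/mol or less in eight pairs of ten; the order that is called in the gas phase, in 23 pairs, stands in the conductor-like model of acetonitrile in 20, is turned round in none and is too close to call in 3; the count takes in this pair too.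

Should a further pair of this class come up, what the gap is in the gas phase serves as the estimate in the conductor-like model of acetonitrile, and eight of ten stay within 2.3 kcal/mol of that; a single barrier moves no further here than a gap: 0.9 kcal/mol in the median against 1.0 kcal/mol; how true the continuum model is lies outside these numbers.

With 1.1 kcal/mol, the move of this pair's gap lies within the allowance of 2.3 kcal/mol; and the order that is called in the gas phase cannot be called in the conductor-like model of acetonitrile.

How often such an estimate holds was counted on some computed cases of the class; for further cases it may hold less often.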